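Student: When a nitrile oxide meets a molecule with two carbon-carbon double bonds, which double bond does it add to, and which way round?

Tutor: Let us begin with what all three paths share. They start from the same two molecules, `FC(F)(F)[C:2]#[N+:9][O-:10]` and `O=C1C=CC(=O)N1C[CH:8]=[CH2:5]`. The first carries the trifluoromethyl group on C2; C2 is bonded to N9, and N9 to O10. On every path, the two ends of that chain, C2 and O10, bond to the two carbons of one double bond, so a ring of five atoms closes. Two bonds form in each case, the C2-N9 triple bond drops to a double bond, and the carbon-carbon double bond that takes part drops to a single bond.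

Now for the fork. The second molecule has a double bond in its side chain, between C8 and the methylene end C5. Its five-membered ring holds another double bond, and in the labelling `C=CCN1C(=O)[CH:4]=[CH:1]C1=O` that one joins C4 and C1.

Path 2 uses the side chain: `FC(F)(F)[C:2]#[N+:9][O-:10].O=C1C=CC(=O)N1C[CH:8]=[CH2:5]>>O=C1C=CC(=O)N1C[C@@H:8]1[C:2](C(F)(F)F)=[N:9][O:10][CH2:5]1`. Here C2-C8 forms, O10-C5 forms, and C8-C5 drops to a single bond. Path 3 uses the ring double bond: `FC(F)(F)[C:2]#[N+:9][O-:10].C=CCN1C(=O)[CH:4]=[CH:1]C1=O>>C=CCN1C(=O)[C@@H:4]2[C:2](C(F)(F)F)=[N:9][O:10][C@@H:1]2C1=O`. Here C2-C4 forms, O10-C1 forms, and C4-C1 drops to a single bond. Path 1 returns to the side chain, with the reagent turned the other way round: `FC(F)(F)[C:2]#[N+:9][O-:10].O=C1C=CC(=O)N1C[CH:8]=[CH2:5]>>O=C1C=CC(=O)N1C[C@@H:8]1[O:10][N:9]=[C:2](C(F)(F)F)[CH2:5]1`. Here C2-C5 forms, O10-C8 forms, and C5-C8 drops to a single bond.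

That leaves two questions for each path. What do the new bonds look like at the transition state? And how high is its barrier?

Take path 2. The optimised transition state has C2-C8 at 2.23 Å and O10-C5 at 2.36 Å at the transition state of path 2. To follow the bonds further we need a measure: bond orders are Wiberg bond orders in the IAO basis, at B3LYP-D3(BJ)/def2-SVP. With that measure, on average the two forming bonds stand at 27% of their change in bond order at the transition state of path 2. The same structure has a synchronicity of 0.89 at the transition state of path 2. Its height needs a convention too: unless the sentence names something else, read every energy as electronic energy at ωB97M-V/def2-TZVP on geometries from B3LYP-D3(BJ)/def2-SVP in the gas phase and every barrier as measured from the separated molecules. Path 2 comes to a barrier of 10.6 kcal/mol in electronic energy above the separated molecules at ωB97M-V/def2-TZVP//B3LYP-D3(BJ)/def2-SVP in the gas phase on path 2.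

Now path 3, with C2-C4 at 2.18 Å and O10-C1 at 2.38 Å at the transition state of path 3. Here on average the two forming bonds stand at 26% of their change in bond order. This structure has a synchronicity of 0.84 at the transition state of path 3. Path 3 has a barrier of 9.8 kcal/mol in electronic energy above the separated molecules at ωB97M-V/def2-TZVP//B3LYP-D3(BJ)/def2-SVP in the gas phase on path 3.

Path 1 remains, with C2-C5 at 2.15 Å and O10-C8 at 2.54 Å at the transition state of path 1. Once again, on average the two forming bonds stand at 26% of their change in bond order. The calculation assigns it a synchronicity of 0.79 at the transition state of path 1. Path 1 shows a barrier of 9.1 kcal/mol in electronic energy above the separated molecules at ωB97M-V/def2-TZVP//B3LYP-D3(BJ)/def2-SVP in the gas phase on path 1.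

Now we can set the two orientations on the side chain next to each other: from path 1 to path 2 the barrier in electronic energy above the separated molecules at ωB97M-V/def2-TZVP//B3LYP-D3(BJ)/def2-SVP in the gas phase goes up by 1.5 kcal/mol, from 9.1 kcal/mol to 10.6 kcal/mol. What about the two paths that use different double bonds? The barrier in electronic energy above the separated molecules at ωB97M-V/def2-TZVP//B3LYP-D3(BJ)/def2-SVP in the gas phase of path 1 and that of path 3 lie 0.7 kcal/mol apart, which counts as about the same. Between the side chain and the ring double bond, path 1 and path 3 lie too close to name a winner.

Where on the way to the product do the three transition states stand? The transition state is early in all three paths.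

And the products, once each ring has closed? In rising order of the reaction energy in electronic energy between the separate, relaxed molecules of the two sides at ωB97M-V/def2-TZVP//B3LYP-D3(BJ)/def2-SVP in the gas phase: path 1, -59.7 kcal/mol; path 2, -57.2 kcal/mol; path 3, -53.6 kcal/mol.

How far do these barriers hang on the level of theory? The geometry level itself gives a barrier of 5.0 kcal/mol in electronic energy above the separated molecules at B3LYP-D3(BJ)/def2-SVP in the gas phase on path 2, a barrier of 4.4 kcal/mol in electronic energy above the separated molecules at B3LYP-D3(BJ)/def2-SVP in the gas phase on path 3 and a barrier of 3.6 kcal/mol in electronic energy above the separated molecules at B3LYP-D3(BJ)/def2-SVP in the gas phase on path 1.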